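Start with what sits at the reacting atoms, as drawn in `C[O:8][C:6](=[O:5])[CH:7]=[C:9](O)O>>C[O:8][C:9](O)(O)[CH:7]=[C:6]=[O:5]`: C6 is the carbonyl carbon of a methyl ester, with O5 as its carbonyl oxygen and O8 as the ester oxygen that carries the methyl group; C9 carries two hydroxyl groups; C7, between them, carries one hydrogen and is joined to C9 by a double bond. In this step, as in every member of its class, a carbon-oxygen bond forms, a carbon-oxygen bond breaks, a carbon-carbon single bond becomes a double bond and a carbon-carbon double bond becomes a single bond; the members are steps that start from one molecule, all from two public data sets and recomputed here. The class takes in which changing bonds share an atom and leaves out all else in a structure; in size the members go up to 10 non-hydrogen atoms.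

The carbon chain is three atoms long, C6, C7 and C9, and the ester oxygen O8 is the atom that changes partner along it. C6-O8 breaks and C9-O8 forms in the same step. C9-C7 drops to a single bond, and C6-C7 rises to a double bond. At the saddle point four of the five labelled atoms form a ring, and the other labelled atom lies outside it. The product is a ketene: C6 now bears two double bonds, to C7 and to O5, and C9 is a saturated carbon bearing three oxygens, O8 with its methyl group and the two hydroxyl groups, with C7 as its fourth neighbour.

Electronic energies in the gas phase, barriers from the minimum at the reactant end of the path; both levels on geometries from B3LYP-D3(BJ)/def2-SVP. From B3LYP/def2-SVP to B3LYP-D3(BJ)/def2-SVP this step's barrier goes from 43.6 kcal/mol to 42.4 kcal/mol: by -1.2 kcal/mol. The class's own record, 302 steps computed alike: a median move of -0.4 kcal/mol, eight of ten from -1.1 kcal/mol to +0.2 kcal/mol: this step lies under the lower end of that span. The class's median move is small, -0.4 kcal/mol, so it is the allowance that counts; take the barrier at B3LYP/def2-SVP of a next step computed alike and add the median of its class; the barrier at B3LYP-D3(BJ)/def2-SVP should lie within 0.7 kcal/mol of that: eight of ten or more of the counted steps lay inside. Taken as it is, this step's barrier at B3LYP/def2-SVP misses the one at B3LYP-D3(BJ)/def2-SVP by 1.2 kcal/mol; adding the median gives 43.2 kcal/mol and leaves 0.8 kcal/mol: outside the allowance. The 302 steps counted include this step.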